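I start with the drawings: `Cc1c[nH:12][c:6](N)[cH:7]1>>CC1=[C-:7][C@@H:6](N)[NH:12][CH+]1` is the first reaction and `C[CH2:11][NH:3][CH3:9]>>C[CH-:11][NH+:3]=[CH2:9].[H][H]` is the second reaction. They share no molecule. I take them one at a time.

The first reaction. What goes in? One molecule, `Cc1c[nH:12][c:6](N)[cH:7]1`. I read it atom by atom. It is a ring of five atoms, four carbons and one nitrogen. The nitrogen is N12, and it carries a hydrogen. Next to N12 sits C6, and C6 bears an amino group. Next to C6 sits C7, and C7 bears the hydrogen H7. The ring carbon beyond C7 bears a methyl group. The remaining ring carbon carries a hydrogen and joins back to N12. I see no formal charge anywhere.

Which bonds change? I hold the two sides against each other. H7 sits on C7 at the start and on C6 at the end. I commit: C7-H7 breaks and C6-H7 forms. One bond breaks, one bond forms, and the hydrogen has moved to the neighbouring carbon. C6 now holds four single bonds: to N12, to C7, to the amino nitrogen and to the former H7. C6 is drawn as a stereocentre in the product. C6-C7 drops to a single bond. C7 carries no hydrogen at the end. It is drawn with a negative charge and with a double bond to the methyl-bearing carbon. The carbon on the other side of N12 is drawn with a positive charge. The ring stays closed, and the product `CC1=[C-:7][C@@H:6](N)[NH:12][CH+]1` is still one molecule. At the transition state C6, C7 and H7 form a ring of three atoms; N12 stands outside that ring.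

How high is the barrier for this shift? I need the conventions before any number. Each barrier is counted from the minimum at the reactant end of the path; all stand at ωB97M-V/def2-TZVP on geometries from B3LYP-D3(BJ)/def2-SVP in the gas phase. Temperature 298.15 K; zero-point and thermal terms from the frequencies at B3LYP-D3(BJ)/def2-SVP. For the first reaction, in kcal/mol: 71.8 in electronic energy, 69.1 with zero-point energy, 68.9 as an enthalpy, 69.4 as a free energy (harmonic, 1 atm), 69.4 as a free energy (low modes after Grimme, 1 M).

Now the second reaction. What goes in? Again one molecule, `C[CH2:11][NH:3][CH3:9]`. It is an open chain, a secondary amine. N3 stands in the middle and carries one hydrogen. On one side hangs an ethyl group, joined through C11, and C11 bears H11. On the other side hangs a methyl group with the carbon C9, and C9 bears H9. I see no ring and no formal charge.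

Which bonds change? The product side holds two species, `C[CH-:11][NH+:3]=[CH2:9]` and `[H][H]`. H11 and H9 are joined to each other there. I commit: C11-H11 breaks, C9-H9 breaks, and H11-H9 forms. Two bonds break and one forms. Dihydrogen leaves. In the fragment that remains, C9-N3 rises to a double bond. N3 keeps its hydrogen and is drawn with a positive charge. C11 keeps its methyl neighbour and one hydrogen, and is drawn with a negative charge. At the transition state the reacting atoms C11, H11, H9, C9 and N3 form a ring of five atoms.

How high is this barrier? From electronic energy to free energy, the second reaction's barrier in kcal/mol reads 73.2, 68.2 (zero-point energy added), 67.9 (enthalpy), 68.6 (free energy, harmonic, 1 atm), 68.6 (free energy, low modes after Grimme, 1 M).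

Now the two side by side, read off the drawings. Both start from one neutral molecule with a nitrogen that carries a hydrogen. Both break a bond from carbon to hydrogen. Both end with a carbon drawn negative and a positive charge drawn elsewhere in the same skeleton. There the likeness stops. One starting molecule is a ring with an amino group and a methyl group, the other is a chain. In one the hydrogen stays in the molecule, on a new carbon. In the other two hydrogens depart joined to each other. The rings at the two transition states have three and five atoms.

On the count of molecules, the second reaction turns one molecule into two, the first reaction one into one; in both a hydrogen is among the atoms whose bonds form or break. What does zero-point energy do to each barrier? In the calculation, zero-point energy shifts the second reaction's barrier by -5.0 kcal/mol and the first reaction's by -2.7 kcal/mol; 2.3 kcal/mol lies between the two steps, and the lower one is the second reaction's. And the next step along? Going from enthalpy to free energy (harmonic, 1 atm) moves the first reaction's barrier by +0.5 kcal/mol and the second's by +0.7 kcal/mol: about the same step in both. How do the two zero-point steps stand among other computed reactions? Among the 5,363 computed reactions in which one molecule stays one the zero-point step has a median of -2.2 kcal/mol and its first and last tenth at -3.9 kcal/mol and -0.9 kcal/mol: the first reaction's, -2.7 kcal/mol, lies between these two tenths. Then its partner: the second reaction's zero-point step, -5.0 kcal/mol, lies between the first and the last tenth of the 1,588 computed reactions in which one molecule ends as more: median -4.2 kcal/mol, first and last tenth -6.1 kcal/mol and -2.3 kcal/mol. The standard state still needs a word. A move of the standard state from 1 atm to 1 M changes neither free-energy barrier: one species goes in and one saddle point comes out in each reaction. Which barrier stands above the other at each end of the ladder? By the computed numbers, the second reaction's barrier is the higher by 1.4 kcal/mol in electronic energy and the lower by 0.8 kcal/mol in free energy (low modes after Grimme, 1 M): the two have changed places. As in 73 of 100 pairs of this kind, the reaction whose molecule ends as more has the lower zero-point step.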